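In `CC(=O)[CH:4]=[N+:6]=[N-:8].COC[N:7]=[CH2:3]>>COC[N:7]1[N:8]=[N:6][C@@H:4](C(C)=O)[CH2:3]1` the bonds to be made are C4-C3 and N8-N7. C4-N6 and C3-N7 each drop to a single bond. C4, N6, N8, N7 and C3 end up in a ring of five atoms. As drawn, from left to right, this step is a 1,3-dipolar cycloaddition of a diazo compound to an imine.

How high is the saddle point on the way to that ring? One saddle point can be quoted as several numbers, all correct. Which kind of energy is meant, and from which zero is it counted?

One convention comes ahead of any number: unless the sentence names something else, read every energy as electronic energy at ωB97M-V/def2-TZVP on geometries from B3LYP-D3(BJ)/def2-SVP in the gas phase and every barrier as measured from the separated molecules. Read that way, the calculation finds an 18.4 kcal/mol barrier above the separated molecules, in electronic energy at ωB97M-V/def2-TZVP//B3LYP-D3(BJ)/def2-SVP in the gas phase.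

What does zero-point energy do to that figure? With it, the step has a 19.8 kcal/mol barrier above the separated molecules, in electronic energy with zero-point energy at ωB97M-V/def2-TZVP//B3LYP-D3(BJ)/def2-SVP in the gas phase.

And enthalpy? Here the step shows a 19.1 kcal/mol barrier above the separated molecules, in enthalpy at ωB97M-V/def2-TZVP//B3LYP-D3(BJ)/def2-SVP in the gas phase. At B3LYP-D3(BJ)/def2-SVP in the gas phase, enthalpy in place of electronic energy moves the barrier, counted from the separated molecules, by 0.7 kcal/mol: the two values count as about the same.

The next kind is free energy, which brings a 32.4 kcal/mol barrier above the separated molecules, in free energy (harmonic, 1 atm) at ωB97M-V/def2-TZVP//B3LYP-D3(BJ)/def2-SVP in the gas phase. At B3LYP-D3(BJ)/def2-SVP in the gas phase, free energy (harmonic, 1 atm) in place of electronic energy raises the barrier, counted from the separated molecules, by 14.0 kcal/mol.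

How much hangs on the treatment of the low modes? Treated after Grimme, they give a 33.1 kcal/mol barrier above the separated molecules, in free energy (low modes after Grimme, 1 atm) at ωB97M-V/def2-TZVP//B3LYP-D3(BJ)/def2-SVP in the gas phase.

What remains is the standard state. The standard state of a free energy for dissolved molecules is a reference of unit molar concentration for every species, in place of a reference pressure. On that reference the harmonic treatment yields a 30.5 kcal/mol barrier above the separated molecules, in free energy (harmonic, 1 M) at ωB97M-V/def2-TZVP//B3LYP-D3(BJ)/def2-SVP in the gas phase. The low modes after Grimme then bring a 31.2 kcal/mol barrier above the separated molecules, in free energy (low modes after Grimme, 1 M) at ωB97M-V/def2-TZVP//B3LYP-D3(BJ)/def2-SVP in the gas phase.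

From where is the climb counted? The two partners also form a complex, and that complex is a zero of its own. Counted from it, the saddle point stands at a 23.7 kcal/mol barrier above the complex of the two partners, in electronic energy at ωB97M-V/def2-TZVP//B3LYP-D3(BJ)/def2-SVP in the gas phase. In free energy, the same zero brings a 25.9 kcal/mol barrier above the complex of the two partners, in free energy (harmonic, 1 M) at ωB97M-V/def2-TZVP//B3LYP-D3(BJ)/def2-SVP in the gas phase.

How far apart do the two zeros lie? Counted from the complex of the two partners the barrier in electronic energy at B3LYP-D3(BJ)/def2-SVP in the gas phase is 7.7 kcal/mol higher than counted from the separated molecules. The depth of the complex is no sharp number here: in a double-zeta basis close partners borrow each other's basis functions, and that lowers both the complex and the transition state by a few kcal/mol against the separated molecules.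

Where does the step lead? The step has a reaction energy that comes to -20.9 kcal/mol between the minima at the two ends of the path, in electronic energy at ωB97M-V/def2-TZVP//B3LYP-D3(BJ)/def2-SVP in the gas phase. The path has a reaction energy that comes to -15.9 kcal/mol between the minima at the two ends of the path, in electronic energy at B3LYP-D3(BJ)/def2-SVP in the gas phase.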